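The structures as drawn are those of the reaction `Cl[C:7]1=[C:3](c2ccncc2)[C@@H:8]2CC[C@H:1]1[C:4]2=[O:9]>>[O+:9]#[C-:4].Cl[C:7]1=[CH:1]CC[CH:8]=[C:3]1c1ccncc1`. The step drawn here, read from left to right, is a cheletropic loss of carbon monoxide from a cyclic ketone to a diene. The ketone is bicyclic: its six-membered carbocycle runs through C1, C7, C3 and C8 and a chain of two methylene groups, and the carbonyl carbon C4 spans that ring as a one-atom bridge between C1 and C8. C1 and C8 are bridgehead carbons and stereocentres, each carrying one hydrogen. C1 is bonded to C7, which bears chlorine. C8 is bonded to C3, which bears a pyridyl group, attached through the ring position opposite the pyridine nitrogen. C7 and C3 are joined by the one carbon-carbon double bond of the ketone. The two sides of the bridge have different neighbours, so C1-C4 and C8-C4 are distinct bonds as drawn. Two bonds break, C1-C4 and C8-C4, and C4 leaves with O9 as carbon monoxide, in which C4-O9 rises to a triple bond. In the six-membered ring, C1-C7 rises to a double bond, C3-C8 rises to a double bond, and C7-C3 drops to a single bond. The diene chain reads C1, C7, C3, C8: the chlorine and pyridyl carbons stand at its inner positions, and C1 and C8 stand at its ends, each with one hydrogen and one methylene neighbour. The level is B3LYP-D3(BJ)/def2-SVP throughout, and the kind of energy is electronic; every barrier is taken from the reactant at its lowest located minimum; the structures are the gas-phase ones throughout, and a solvent model is laid on them in single-point calculations. For this step a barrier of 37.4 kcal/mol in a conductor-like polarizable continuum model of acetonitrile stands beside one of 38.4 kcal/mol in the SMD (solvation model based on density) continuum model of acetonitrile: a change of +1.0 kcal/mol. In the class as counted, 453 steps, this change of model moves the barrier by +1.3 kcal/mol in the median; +1.0 kcal/mol to +2.1 kcal/mol covers eight of ten steps; this step belongs to those counted and lies at the lower edge of that span. Turning to a further step of this class, the barrier in the conductor-like model of acetonitrile plus 1.3 kcal/mol serves as the estimate of the one in the SMD model of acetonitrile; that estimate has a margin of 0.8 kcal/mol, the span's greatest distance from the median; such a margin leaves each model's own error aside; more than half of the median shift is margin here (0.8 kcal/mol of 1.3 kcal/mol): the direction carries to a further step, the size much less so. This step's barrier by the rule is 37.4 kcal/mol plus 1.3 kcal/mol, which is 38.7 kcal/mol; the barrier computed in the SMD model of acetonitrile is 38.4 kcal/mol; the gap, 0.3 kcal/mol, lies inside the margin; had nothing been added, 1.0 kcal/mol would lie between the two.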